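Which bonds have to be made and broken in `C[C:8]#[N+:9][CH-:6]/[C:3](C1CCCC1)=[N:5]/C>>C[c:8]1[n:9][cH:6][c:3](C2CCCC2)[n:5]1C`? C8-N5 forms, and it is the one new bond; no bond breaks outright. Look at the neighbours of that new bond as well. C8-N9 is drawn triple on the left and as a ring bond on the right, C6-C3 gains double-bond character, and C3-N5 drops to a single bond. What do you have at the end? A five-membered ring that carries the cyclopentyl group and two methyl groups. As drawn, from left to right, this step is a ring closure of a C-imidoyl nitrile ylide to an imidazole.

Now for today's questions. How high is the saddle point above the reactant? And when you speak of the barrier, which number do you mean, given that one saddle point can be quoted in several ways? Let us fix a reference. Barriers are counted from the reactant at its lowest located minimum; unless something else is named they are given in electronic energy, in the gas phase, at ωB97M-V/def2-TZVP//B3LYP-D3(BJ)/def2-SVP. For this ring closure the calculation gives a barrier of 1.0 kcal/mol in electronic energy above the reactant at its lowest located minimum at ωB97M-V/def2-TZVP//B3LYP-D3(BJ)/def2-SVP in the gas phase.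

Start from that bare electronic number and go through the kinds of energy one at a time. What happens with the zero-point energy? You arrive at a barrier of 0.8 kcal/mol in electronic energy with zero-point energy above the reactant at its lowest located minimum at ωB97M-V/def2-TZVP//B3LYP-D3(BJ)/def2-SVP in the gas phase. Take the thermal terms next, and you reach a barrier of 0.3 kcal/mol in enthalpy above the reactant at its lowest located minimum at ωB97M-V/def2-TZVP//B3LYP-D3(BJ)/def2-SVP in the gas phase. The free energy of activation is the free-energy difference between the saddle point and the reactant, the quantity that enters a rate expression. The harmonic treatment of the modes yields a barrier of 2.0 kcal/mol in free energy (harmonic, 1 atm) above the reactant at its lowest located minimum at ωB97M-V/def2-TZVP//B3LYP-D3(BJ)/def2-SVP in the gas phase. Change the standard state and you read a barrier of 2.0 kcal/mol in free energy (harmonic, 1 M) above the reactant at its lowest located minimum at ωB97M-V/def2-TZVP//B3LYP-D3(BJ)/def2-SVP in the gas phase. What about the low modes? Their separate treatment brings a barrier of 1.5 kcal/mol in free energy (low modes after Grimme, 1 atm) above the reactant at its lowest located minimum at ωB97M-V/def2-TZVP//B3LYP-D3(BJ)/def2-SVP in the gas phase. Finally, with that treatment and the other standard state, you have a barrier of 1.5 kcal/mol in free energy (low modes after Grimme, 1 M) above the reactant at its lowest located minimum at ωB97M-V/def2-TZVP//B3LYP-D3(BJ)/def2-SVP in the gas phase.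

Change the level now, and leave the geometries alone. How does the electronic barrier respond? With the saddle point and the minima on both sides kept as optimised at B3LYP-D3(BJ)/def2-SVP, the barrier in electronic energy above the reactant at its lowest located minimum in the gas phase comes to 1.2 kcal/mol at B3LYP-D3(BJ)/def2-SVP, 1.1 kcal/mol at B3LYP-D3(BJ)/6-31G(d), 1.7 kcal/mol at B3LYP-D3(BJ)/def2-TZVP, 1.4 kcal/mol at ωB97X-D/6-311+G(d,p) and 1.0 kcal/mol at ωB97M-V/def2-TZVP. Each of these can also be held against the level that produced the geometries. Going from B3LYP-D3(BJ)/def2-SVP to B3LYP-D3(BJ)/6-31G(d)//B3LYP-D3(BJ)/def2-SVP, in electronic energy in the gas phase, moves the barrier, counted from the reactant at its lowest located minimum, by 0.1 kcal/mol, which counts as about the same. Likewise, going from B3LYP-D3(BJ)/def2-SVP to B3LYP-D3(BJ)/def2-TZVP//B3LYP-D3(BJ)/def2-SVP, in electronic energy in the gas phase, moves the barrier, counted from the reactant at its lowest located minimum, by 0.5 kcal/mol, which counts as about the same. And going from B3LYP-D3(BJ)/def2-SVP to ωB97X-D/6-311+G(d,p)//B3LYP-D3(BJ)/def2-SVP, in electronic energy in the gas phase, moves the barrier, counted from the reactant at its lowest located minimum, by 0.2 kcal/mol, which counts as about the same.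

Where does the step lead? The closure carries a reaction energy in electronic energy between the minima at the two ends of the path at B3LYP-D3(BJ)/def2-SVP in the gas phase that comes to -62.7 kcal/mol. The step has a reaction energy in electronic energy between the minima at the two ends of the path at ωB97M-V/def2-TZVP//B3LYP-D3(BJ)/def2-SVP in the gas phase that comes to -68.7 kcal/mol.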